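In the reactant `[H]/[N:8]=[N:4]/[C:7](N)([NH2:6])[NH:3]C` the carbon C7 bears four nitrogen atoms: N4 of the diazene unit, the amino nitrogen N6, a second amino group that takes no part, and N3, which carries a methyl group and the hydrogen H3. N4 is doubly bonded to N8, and N8 holds one hydrogen of its own.

What has to change to reach the product `C/[N:3]=[C:7](\N)[N:4]([NH2:8])[NH2:6]`? H3 moves across the molecule: N3-H3 breaks and N8-H3 forms. The amino group moves as well: C7-N6 breaks and N4-N6 forms, so N4 ends up bonded to C7, N6 and N8. As drawn, C7-N3 rises to a double bond and N4-N8 drops to a single bond. The methyl group stays on N3 and the spectator amino group stays on C7.

What shape does the saddle point take? There the reacting atoms form a ring of six atoms. This saddle point and the minima on both sides of it were optimised at B3LYP-D3(BJ)/def2-SVP in the gas phase, and every other level named below is a single point on those structures.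

Before any energy is named, the convention: unless something else is named, an energy here is an electronic energy at B3LYP-D3(BJ)/def2-SVP in the gas phase, and a barrier is counted from the minimum at the reactant end of the path.

How high is the barrier for a step that breaks two bonds and forms two others, and what does each level say of it? With the saddle point and the minima on both sides kept as optimised at B3LYP-D3(BJ)/def2-SVP, the barrier in electronic energy above the minimum at the reactant end of the path in the gas phase comes to 50.4 kcal/mol at B3LYP-D3(BJ)/def2-SVP, 59.6 kcal/mol at M06-2X/def2-TZVP and 59.2 kcal/mol at ωB97M-V/def2-TZVP.

How do the two ends of the path stand to each other in energy? The geometry's own level yields a reaction energy in electronic energy between the minima at the two ends of the path at B3LYP-D3(BJ)/def2-SVP in the gas phase that comes to 7.7 kcal/mol. The single points at the next level give a reaction energy in electronic energy between the minima at the two ends of the path at M06-2X/def2-TZVP//B3LYP-D3(BJ)/def2-SVP in the gas phase that comes to 10.1 kcal/mol. At the remaining level the calculation finds a reaction energy in electronic energy between the minima at the two ends of the path at ωB97M-V/def2-TZVP//B3LYP-D3(BJ)/def2-SVP in the gas phase that comes to 11.4 kcal/mol.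

What separates each of the other two barriers from that of the geometry's own level? For one of them, in electronic energy in the gas phase, the change from B3LYP-D3(BJ)/def2-SVP to M06-2X/def2-TZVP//B3LYP-D3(BJ)/def2-SVP raises the barrier, counted from the minimum at the reactant end of the path, by 9.1 kcal/mol. For the other, in electronic energy in the gas phase, the change from B3LYP-D3(BJ)/def2-SVP to ωB97M-V/def2-TZVP//B3LYP-D3(BJ)/def2-SVP raises the barrier, counted from the minimum at the reactant end of the path, by 8.7 kcal/mol.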